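In `C[N-:7][N+:1]#[C:5]C(F)(F)F.C[C:9]#[CH:4]>>C[n:7]1[n:1][c:5](C(F)(F)F)[c:9](C)[cH:4]1`, a methyl group sits on N7 and a trifluoromethyl group on C5, while the other molecule has a methyl group on C9 and a hydrogen on C4. As drawn, from left to right, this step is a 1,3-dipolar cycloaddition of a nitrile imine to an alkyne. The nitrile imine is a chain of three reacting atoms, N7, N1 and C5. N7 carries the formal negative charge and N1 the formal positive charge, and N1 is joined to C5 by a triple bond. The alkyne is propyne, with its triple bond between C9 and C4. The product side holds one neutral molecule, a pyrazole, whose ring of five atoms runs N7, N1, C5, C9, C4. Two bonds form: C5-C9 joins the carbon end of the chain to the methyl-bearing alkyne carbon, and N7-C4 joins the nitrogen end to the hydrogen-bearing alkyne carbon. No bond is gone outright. C5-N1 and C9-C4, drawn triple on the reactant side, are ring bonds in the product, each of them double in one Kekulé form of the ring. Both levels are run on one set of geometries, from B3LYP-D3(BJ)/def2-SVP; by reaction energy is meant the difference between the separate, relaxed molecules of the two sides; the comparison is of electronic energies in the gas phase. For this step the calculation gives a reaction energy of -112.9 kcal/mol at M06-2X/def2-TZVP and of -116.1 kcal/mol at ωB97M-V/def2-TZVP: a shift of -3.2 kcal/mol. Within the class, over 384 counted steps, the shift has a median of -4.0 kcal/mol, eight of ten from -5.1 kcal/mol to -3.1 kcal/mol; this step, one of those counted, lies inside that span. As to a further step of the class, take 4.0 kcal/mol off the value at M06-2X/def2-TZVP, and the result estimates its reaction energy at ωB97M-V/def2-TZVP, allowing 1.1 kcal/mol, that span's farthest reach from its median; such a margin covers the move from one level to the other and says nothing of the error left at the second. On this step: -112.9 kcal/mol less 4.0 kcal/mol gives -116.9 kcal/mol, where ωB97M-V/def2-TZVP gives -116.1 kcal/mol; 0.8 kcal/mol apart, inside the margin.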